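Groups first, as drawn. In `CCC(C)=[C:2]=[O:6]`, ethyl methyl ketene, C2 is the central ketene carbon: it carries O6 as its double-bonded oxygen and has no substituent of its own. Its other double bond goes to an unlabelled carbon that holds an ethyl group and a methyl group, so both of these alkyl groups sit next to C2, one carbon away. In `CO[C:3](C)=[C:4]=O`, methoxy methyl ketene, the groups sit directly on a reacting atom: C3 is the substituted end and carries a methoxy group and a methyl group. C4 is the central carbon of this molecule, double-bonded to C3 and to an oxygen with no label.

Now the reacting atoms. C3-C2 forms, joining the substituted carbon of the methoxy ketene to the central carbon of the ethyl ketene. C4-O6 forms as well, joining the central carbon of the methoxy ketene to the oxygen of the ethyl ketene. C3-C4 drops to a single bond, and C2-O6 drops to a single bond.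

The product is `CC/C(C)=[C:2]1/[O:6][C:4](=O)[C@:3]1(C)OC`, and it has a four-membered ring. Going round that ring gives C2, O6, C4, C3 and back to C2. O6 is now the ring oxygen of a cyclic ester, and C4 is the carbonyl carbon of that ester, with the unlabelled oxygen as its carbonyl oxygen. C2 still has its double bond to the carbon with the ethyl and methyl groups, and that double bond now stands outside the ring, with its geometry defined in the drawing. C3 ends up as a saturated ring carbon that still carries its methoxy and methyl groups. Its four different neighbours make it a stereocentre, also drawn with a defined configuration.

A card of this reaction's class is counted over 37 reactions that we have computed ourselves, each with a path that joins its two ends; each is, as drawn, a [2+2] cycloaddition of two ketenes to a 4-alkylidene beta-lactone (the diketene type); all of them pair two disubstituted ketenes. A barrier counts from the separated molecules; all energies are electronic, at ωB97M-V/def2-TZVP//B3LYP-D3(BJ)/def2-SVP in the gas phase. From 12.7 kcal/mol to 23.3 kcal/mol run the middle eight tenths of the card's barriers; the median of all is 16.9 kcal/mol. With each member left out in turn, the median of the others misses its barrier by 3.6 kcal/mol on the mean and comes within two kcal/mol for 38% of them. Left out in its turn, this reaction is given 17.0 kcal/mol. The calculation gives a barrier of 16.2 kcal/mol. That lies inside the span of the card's middle eight tenths. The estimate missed by 0.8 kcal/mol, too high; that is smaller than the card's mean error of 3.6 kcal/mol. At the saddle point, for C3-C2 eight of ten of the card's reactions have 1.76 Å to 2.11 Å, the card estimates 1.99 Å, and the calculation gives 2.13 Å; for C4-O6 eight of ten of the card's reactions have 2.18 Å to 2.48 Å, the card estimates 2.36 Å, and the calculation gives 2.21 Å. Judged by how far the bond changes have come, the transition state is early.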